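`C/[CH:1]=[CH:7]/[CH:2]=[CH:6]/C#N.C[CH:8]=[O:3]>>C[C@@H:1]1[CH:7]=[CH:2][C@H:6](C#N)[O:3][C@@H:8]1C`

`CO/[CH:6]=[CH:2]/[CH:7]=[CH:1]/C.C[CH:8]=[O:3]>>CO[C@@H:6]1[CH:2]=[CH:7][C@H:1](C)[C@H:8](C)[O:3]1`

Each of the two reactions drawn here, read from left to right, is a hetero-Diels-Alder reaction of a diene with a heterodienophile.

One group is changed between the two structures: the cyano member carries a cyano group on C6, where the methoxy member carries a methoxy group, bound through its oxygen. Each diene is an open chain with the four carbons C1, C7, C2 and C6 in a row, double bonds at C1-C7 and C2-C6, and a methyl group on C1. The partner in each reaction is acetaldehyde, with its carbon-oxygen double bond C8-O3 and a methyl group on C8. In both members two new bonds form, C1-C8 and C6-O3, and no bond is drawn as breaking outright. C1-C7 drops to a single bond, C2-C6 drops to a single bond, C8-O3 drops to a single bond, and C7-C2 rises to a double bond. The changed group sits directly on C6, an atom that gains a bond, at the end of the diene opposite C1. Each product is a six-membered ring of C1, C7, C2, C6, O3 and C8, five carbons and one oxygen, with a double bond at C7-C2, methyl groups on C1 and C8, and the cyano or methoxy group on C6.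

Which barrier is the lower is said only for gaps over 1.0 kcal/mol; each structure is the one optimised in the gas phase, and the solvent model is laid on it by a single point; a barrier means, for both members, the height above the separated molecules; every barrier below is an electronic energy at B3LYP-D3(BJ)/def2-SVP. For the cyano member the barrier in the gas phase is 25.8 kcal/mol, for the methoxy member it is 15.8 kcal/mol: the two lie 10.0 kcal/mol apart, and the methoxy member has the lower barrier. The cyano member's barrier stands at 27.0 kcal/mol and the methoxy member's at 16.9 kcal/mol in a conductor-like polarizable continuum model of toluene: the two lie 10.1 kcal/mol apart, and the methoxy member has the lower barrier. With the change of medium the cyano member's barrier moves by +1.2 kcal/mol and the methoxy member's by +1.1 kcal/mol; the gap, the methoxy member's barrier less the cyano member's, goes from -10.0 kcal/mol to -10.1 kcal/mol: a move of 0.1 kcal/mol. With 507 pairs of 515 reactions of this class counted, a barrier's move has a median size of 0.5 kcal/mol, a gap's move one of 0.3 kcal/mol, and eight of ten gaps move by no more than 0.7 kcal/mol; 355 of the pairs have a gap that is called in the gas phase: in the conductor-like model of toluene the order is kept in 337 of these, turned round in none and too close to call in 18; this pair is among those counted. If a further pair of this class is in question, the estimate of the gap in the conductor-like model of toluene is the gap in the gas phase, to within 0.7 kcal/mol in eight cases of ten; against a gap's 0.3 kcal/mol, a barrier's own median move is 0.5 kcal/mol: more, but not twice as much; what is counted is how the change of medium carries through a pair, not the error of the continuum model. With 0.1 kcal/mol, the move of this pair's gap lies within the 0.7 kcal/mol that eight of ten keep; and the order stands: the lower barrier is the methoxy member's in the gas phase and in the conductor-like model of toluene.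

How often such an estimate holds was counted on some computed cases of the class; for further cases it may hold less often.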